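The bonds to be made and broken in `COCc1cc[c:1](-[c:7]2[n:5][o:9][c:3](=O)[o:6]2)cn1>>COCc1cc[c:1]([N:5]=[C:7]=[O:6])cn1.O=[C:3]=[O:9]` are four: C1-N5 forms, while C1-C7, N5-O9 and C3-O6 break. The reactant is a pyridine that carries a five-membered heterocycle, a ring of two oxygens, one nitrogen and two carbons, with a carbonyl oxygen outside the ring on one of those carbons. C1 is the pyridine carbon that carries the heterocycle, and one ring carbon separates it from the pyridine nitrogen. A methoxymethyl group stands on the other ring carbon bonded to the pyridine nitrogen, three ring bonds from C1. The link from the pyridine runs through C1 to C7, the heterocycle's carbon that has N5 and O6 as its ring neighbours, with N5 drawn double-bonded to C7. C3 is the carbonyl carbon, bonded to O6 and to O9, and O9 is bonded to N5. The pyridine product is an isocyanate: C1 now bears N5, and C7 stands between N5 and O6, where C7-O6 rises to a double bond. The second product is carbon dioxide, in which O9-C3 rises to a double bond and C3 keeps its carbonyl oxygen. For this reaction's class there is a card (a summary in numbers, counted over reactions of one class), made from 50 reactions that we computed ourselves; as drawn, each is a loss of carbon dioxide from a dioxazolone to an isocyanate (the Lossen type); all of them start from a 1,4,2-dioxazol-5-one whose position 3 bears a pyridin-3-yl ring with a group at its own position 6. The level is ωB97M-V/def2-TZVP//B3LYP-D3(BJ)/def2-SVP in the gas phase, the energies are electronic, and a barrier counts from the minimum at the reactant end of the path. On the card the middle eight tenths of the barriers run from 44.1 kcal/mol to 45.0 kcal/mol, around a median of 44.5 kcal/mol. As an estimate for a member left out, the median of the others has a mean absolute error of 0.3 kcal/mol; for 100% of the members it lies within two kcal/mol. Estimated from the other members alone, this reaction's barrier is 44.5 kcal/mol. 44.4 kcal/mol is the barrier from this reaction's own calculation. This barrier lies inside the span in which eight of ten of the card's barriers lie. At 0.1 kcal/mol too high, the estimate's miss is smaller than the card's mean error of 0.3 kcal/mol. At the saddle point, eight of ten of the card's reactions show C1-N5 at 2.13 Å to 2.16 Å; estimate 2.15 Å, calculation 2.15 Å; eight of ten of the card's reactions show C1-C7 at 1.52 Å to 1.53 Å; estimate 1.52 Å, calculation 1.52 Å; eight of ten of the card's reactions show N5-O9 at 1.91 Å to 1.95 Å; estimate 1.93 Å, calculation 1.93 Å; eight of ten of the card's reactions show C3-O6 at 2.06 Å to 2.20 Å; estimate 2.14 Å, calculation 2.13 Å.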